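The step as drawn: `Cl[C:2]#[N+:4][N-:3]c1ccccc1.C1C[C:5](=[O:7])C1>>Cl[C:2]1=[N:4][N:3](c2ccccc2)[C:5]2(CCC2)[O:7]1`.

Groups at the reacting atoms. C2 carries a chlorine atom, and its only other neighbour is N4, joined to it by a triple bond. N4 bears a formal plus charge and has no substituent of its own; its neighbours are C2 and N3. N3 bears a formal minus charge and a phenyl group, attached through a ring carbon. One partner, `Cl[C:2]#[N+:4][N-:3]c1ccccc1`, is therefore a chain of three atoms, C2, N4 and N3, with chlorine at one end and phenyl at the other. The other partner, `[O:7]=[C:5]1CCC1`, is cyclobutanone. C5 is its carbonyl carbon and O7 its carbonyl oxygen, and O7 carries nothing apart from C5. C5 sits in a ring of four carbons and has no hydrogen. Its two ring neighbours are methylene groups, and a third methylene group links those two.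

The step drawn here, read from left to right, is a 1,3-dipolar cycloaddition of a nitrile imine to a carbonyl group.

Now the bonds, atom by atom. Two bonds form, C2-O7 and N3-C5. C2-O7 joins the chlorine-bearing end of the chain to the carbonyl oxygen. N3-C5 joins the phenyl-bearing end of the chain to the carbonyl carbon. No bond breaks as drawn. The carbonyl bond O7-C5 drops to a single bond, and C2-N4 drops to a double bond. N4-N3 is drawn as a single bond on both sides of the arrow. The formal charges on N4 and N3 are gone in the product, `ClC1=NN(c2ccccc2)C2(CCC2)O1`.

Neighbours in the product, to check the drawing. C2 has chlorine, N4 and O7. N4 has C2 and N3. N3 has its phenyl carbon, N4 and C5. C5 has O7, N3 and the two ring methylene groups, which makes it a spiro centre shared by the carbon ring and the new ring running C2, N4, N3, C5, O7. The chlorine stays on C2 and the phenyl group stays on N3. At the saddle point the reacting atoms form a ring of five atoms: C2, O7, C5, N3 and N4.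

How far a bond has come means the share that it has made of its change in Wiberg bond order between the path's two ends; energies are electronic, at B3LYP-D3(BJ)/def2-SVP, in the gas phase, counted from the complex of the two partners. 13.0 kcal/mol is the barrier, -42.2 kcal/mol the reaction energy. The saddle point in numbers: C2-O7 2.02 Å (bond order 0.27) and N3-C5 2.28 Å (bond order 0.24). The 54 steps of its class, computed alike, have a median of 26% for how far the two forming bonds have come at the saddle point, and eight of ten lie between 25% and 29%; here it is 25% on the mean: this step lies at the lower edge of that span, within a point of its end. Up to a reaction energy of -42.9 kcal/mol, their median, these steps make up the more downhill half, with saddle points at a median of 26%; the other half at 27%: within a point of each other: in this class the two halves do not part; this step is of the less downhill half. From class to class: of the 154 classes computed alike, the third whose median reaction energies are the most downhill (-108.0 kcal/mol to -35.0 kcal/mol) has its classes' saddle points at a median of 26%, the middle third 39%, the third at the uphill end (-10.0 kcal/mol to +38.3 kcal/mol) 51%; this step's class, at -42.9 kcal/mol, is of the first third; for related steps textbooks know this direction, the more downhill the earlier the saddle point, as the Hammond postulate. On a next step of this step's class allow for 3 points to either side of the class's median: eight of ten or more of its steps lie within that.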